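I begin with what the forecaster could see. It had the drawn structures, the list of bonds that change, the level, the medium and the question. It had no number from the calculation. So I start where it started, with the drawing.

Here is the step as drawn: `C[C:4](C)=[CH:1]Br.Clc1ccc([C:6](=[O:9])[O:5][OH:3])cc1>>C[C:4]1(C)[C@H:1](Br)[O:3]1.Clc1ccc([C:6]([OH:9])=[O:5])cc1`.

As drawn, from left to right, this step is an epoxidation of an alkene by a peracid (the Prilezhaev reaction).

Partner A is `C[C:4](C)=[CH:1]Br`, which bears C1 and C4, and partner B is `[O:9]=[C:6]([O:5][OH:3])c1ccc(Cl)cc1`, which bears O3, O5, C6, H3 and O9.

I read the drawing atom by atom. C1 carries the bromine and one hydrogen. C4 carries two methyl groups. These two carbons share a double bond. In partner B, O3 stands between O5 and H3. O5 is bonded to C6, and C6 carries the doubly bonded O9 and the ring with the chlorine. That settles the atoms.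

Now the changes. C4-O3 forms and C1-O3 forms. O3-O5 breaks. O3-H3 breaks and H3-O9 forms. So O3 leaves partner B and bridges C1 and C4, and H3 moves over to O9. The product on the left of the arrow's far side is easy to picture: a three-membered ring of two carbons and one oxygen, beside a carboxylic acid.

Next I retell the forecaster's thinking. The forecaster thought the bromine would deactivate the alkene and raise the barrier somewhat. The forecaster reasoned that the chlorine on the ring would make the peracid slightly more electrophilic and lower the barrier a little. The forecaster assumed that joining two separate molecules would add an entropic penalty on top of the electronic barrier. The forecaster concluded that the free-energy barrier would come from those parts.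

The forecaster reasoned that the two methyl groups would make C4 the electron-rich end, which is probably mistaken, since methyl groups push π density towards the far carbon, here C1. The forecaster reasoned that the bromine would make C1 the electron-poor end. The forecaster expected C4 to bond earlier to O3 and C1-O3 to stay the longer contact at the saddle point. The forecaster thought the weak O3-O5 bond would be stretched only moderately, since the new carbon-oxygen bonds would be only partly formed. The forecaster concluded that the transition state would be early.

Now I turn to the calculation. The level is ωB97X-D/def2-TZVP//B3LYP-D3(BJ)/def2-SVP in the gas phase and the energies are given in free energy (low modes after Grimme, 1 M), unless something else is named; a barrier is counted from the separated molecules.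

I take the two ends of the step at once. Between the two sides stands a reaction energy in free energy (low modes after Grimme, 1 M) between the separate, relaxed molecules of the two sides at ωB97X-D/def2-TZVP//B3LYP-D3(BJ)/def2-SVP in the gas phase that comes to -52.1 kcal/mol.

Now the climb. The bare electronic number comes out as an 11.4 kcal/mol barrier in electronic energy above the separated molecules at B3LYP-D3(BJ)/def2-SVP in the gas phase. The climb I am after is a 34.0 kcal/mol barrier in free energy (low modes after Grimme, 1 M) above the separated molecules at ωB97X-D/def2-TZVP//B3LYP-D3(BJ)/def2-SVP in the gas phase. The blind forecast of 27.0 kcal/mol for the barrier in free energy (low modes after Grimme, 1 M) above the separated molecules at ωB97X-D/def2-TZVP//B3LYP-D3(BJ)/def2-SVP in the gas phase came out 7.0 kcal/mol too low.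

What does reaching the saddle point cost each partner? The electronic distortion energy of partner B at B3LYP-D3(BJ)/def2-SVP in the gas phase, 27.2 kcal/mol, is larger than that of partner A, 2.4 kcal/mol. Their contact comes with an electronic interaction energy of -18.1 kcal/mol between the two distorted partners at the transition state at B3LYP-D3(BJ)/def2-SVP in the gas phase.

I go to the geometry, oxygen side to begin with. Partner B starts with an O3-O5 distance of 1.42 Å at the reactant end of the path. The optimised structure has an O3-O5 distance of 1.83 Å at the transition state. The forecast of 1.85 Å for O3-O5 came out 0.02 Å too long, which counts as a hit.

Now the carbon side. The computed saddle point carries a C4-O3 distance of 2.01 Å and a C1-O3 distance of 2.17 Å. The forecast of 2.20 Å for C1-O3 came out 0.03 Å too long, which counts as a hit. The finished ring has a C4-O3 distance of 1.46 Å at the product end of the path and a C1-O3 distance of 1.39 Å.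

The hydrogen remains to be placed. It starts with an O3-H3 distance of 0.99 Å at the reactant end of the path. O3-H3 at the transition state, 1.01 Å, is shorter than H3-O9, 1.62 Å. On arrival it has an H3-O9 distance of 0.99 Å at the product end of the path.

Lengths alone leave me short of a measure, so I need a scale for bonding. Charges are IAO charges and bond orders are Wiberg bond orders in the IAO basis, at B3LYP-D3(BJ)/def2-SVP.

I check the flow of charge, and partner A has given up 0.35 e of charge at the transition state. I look at the carbon side again: the bond order of C4-O3 at the transition state, 0.30, and that of C1-O3, 0.27, are about the same. On the oxygen atom that moves, the bond order of O3-O5 at the transition state, 0.51, is smaller than that of O3-H3, 0.71.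

I follow the motion. Along the path the bonds change in one stage. Along the path O3-O5 changes before O3-H3, and along the path H3-O9 and O3-H3 change together.

Then I count how far each bond has come. O3-O5 has made 48% of its change in bond order at the transition state, while C4-O3 has made 35% of its change in bond order. C1-O3 has made 27% of its change in bond order, and H3-O9 has made 14% of its change in bond order. O3-H3 has made 10% of its change in bond order. On average the several forming and breaking bonds stand at 27% of their change in bond order. The blind forecast that the transition state would be early holds: the transition state is early.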